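Let us put on the board what the forecaster could see. It saw the drawn structures, the list of bonds that change, the level and the medium. It saw no number of the calculation.

The reactant is `C[C:9](C)(C)[CH:3](O)[NH:1][CH3:8]`. C3 carries a hydroxyl group, the quaternary carbon C9 of a tert-butyl group, and N1. N1 carries the methyl carbon C8, and H8 is one of the hydrogens on C8. The products are `O[CH-:3][NH+:1]=[CH2:8]` and `C[CH:9](C)C`. Setting the two drawings side by side, C9-C3 breaks, C8-H8 breaks, and C9-H8 forms. The reacting atoms C9, C3, N1, C8 and H8 make a ring of five atoms at the saddle point. One product is drawn with a negative formal charge on C3 and a positive one on N1, and the other product is isobutane.

Now the reasoning from these drawings alone. The forecaster reasoned that a ring of five is a cramped and poorly aligned frame for handing a hydrogen from one carbon to another. It reasoned that neither C8 nor C9 is good at carrying charge while the hydrogen sits between them. The forecaster judged that the charge-separated product would lie high above the neutral reactant in the gas phase, and that the hydroxyl group on C3 would give the carbanion limited help. The forecaster thought that the nitrogen lone pair would assist the departure of C9, but it concluded that this could not make up for the small ring and the high-lying product. From a step so costly in energy, one would expect a high barrier. One would also expect a transition state that looks like the products. For the geometry, the forecaster expected C9-C3 to be largely broken and strongly stretched. It expected C9-H8 to be close to its final length, though still stretched.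

We turn to the calculation, and we begin with geometry. At the saddle point we find lengths of 1.48 Å for C9-H8 and 2.75 Å for C9-C3 and 1.32 Å for C8-H8 at the transition state. To say how much bonding remains we need a convention: the bond orders are of Wiberg's kind, in the IAO basis and the charges are IAO charges, at B3LYP-D3(BJ)/def2-SVP on the data set's geometries. With that, the calculation gives a C9-C3 bond order of 0.26 at the transition state, and beside it a C8-H8 bond order of 0.54 and a C9-H8 bond order of 0.40. On the carbon-carbon bond and the new bond to hydrogen: at the transition state, C9-C3 is further along than C9-H8. In shares of the change, C9-C3 stands at 72% of its change in bond order at the transition state, and C9-H8 stands at 43% of its change in bond order. The calculation also gives a C3-N1 bond order of 1.34. Over the set, on average the three forming and breaking bonds stand at 53% of their change in bond order.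

Next the energies, and a word on what they mean: unless something else is named, an energy here is an electronic energy at B3LYP-D3/TZVP in the gas phase, and a barrier is counted from the reactant as the data set optimised it on its own. The RGD1 data set gives the energies, at B3LYP-D3/TZVP; ours, on the set's geometries, are the bond orders and charges, at B3LYP-D3(BJ)/def2-SVP; the set assigned the saddle point to this reaction with a trained classifier, and it reports no path followed from it at a DFT level. For the climb the calculation gives a barrier of 80.3 kcal/mol in electronic energy at B3LYP-D3/TZVP in the gas phase (above the reactant as the data set optimised it on its own). Between the two sides it gives a reaction energy of 48.2 kcal/mol in electronic energy at B3LYP-D3/TZVP in the gas phase (between the molecules of the two sides, each as the data set optimised it on its own). For the back reaction it gives a 32.1 kcal/mol reverse barrier in electronic energy at B3LYP-D3/TZVP in the gas phase (above the separate products, each as the data set optimised it on its own).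

Now we go item by item. On the barrier: the blind forecast of 64.0 kcal/mol for the barrier in electronic energy at B3LYP-D3/TZVP in the gas phase (above the reactant as the data set optimised it on its own) came out 16.3 kcal/mol too low. On the new bond to hydrogen: the blind forecast of 1.40 Å for C9-H8 at the transition state came out 0.08 Å too short, which counts as a hit. On the breaking carbon-carbon bond: the forecast of 2.30 Å for C9-C3 came out 0.45 Å too short. On the look of the saddle point: the blind forecast that the transition state would be late does not hold: the transition state is central.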